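Notes to self on the enone plus cyclopropene step. The full labelled reaction is `C[C:5](=[CH2:7])[C:6](C)=[O:4].C1[CH:8]=[CH:1]1>>C[C:5]1=[C:6](C)[O:4][C@@H:1]2C[C@@H:8]2[CH2:7]1`.

Start with what the drawings show. In the enone `C[C:5](=[CH2:7])[C:6](C)=[O:4]`, C7 is a terminal methylene carbon doubly bonded to C5. C5 carries a methyl group and is joined to the carbonyl carbon C6. C6 carries its own methyl group and the oxygen O4. The four-atom chain is therefore C7, C5, C6, O4, with a free methylene at one end and the oxygen at the other. In the cyclopropene `C1[CH:8]=[CH:1]1`, C8 and C1 are the two doubly bonded ring carbons, each with one hydrogen, bridged by a methylene group.

The product `C[C:5]1=[C:6](C)[O:4][C@@H:1]2C[C@@H:8]2[CH2:7]1` is a six-membered oxygen ring fused to the three-membered ring. Two bonds form: C7-C8 is a new bond between carbons, and O4-C1 is a new bond from oxygen to carbon. C5-C6 rises to a double bond. C7-C5 drops to a single bond, C6-O4 drops to a single bond, and C8-C1 drops to a single bond. At the transition state the reacting atoms form a ring of six, in the exo arrangement.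

Now what one would expect from the structures alone. The forecaster reasoned that only pi bonds are given up, so the path should run in one stage with no intermediate. The forecaster thought the enone terminus C7 was the electron-poor, most reactive end of the chain, and it thought the cyclopropene double bond was the electron-rich partner. From that polarization it expected C7-C8 to change before O4-C1. The forecaster judged oxygen to be the less reactive terminus, whose bond to carbon should be harder to start. For the barrier, the forecaster argued that such oxygen-containing dienes would be sluggish with ordinary alkenes. It expected the three-membered ring to give back a good deal of energy once its double bond is consumed, and it expected the methyl groups to leave the reacting ends free. It guessed a middling barrier on those grounds. The forecaster pictured a transition state of central character, since the enone pi system would still need reorganizing.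

Conventions next: barriers are counted from the complex of the two partners; unless something else is named they are given in electronic energy, in the gas phase, at B3LYP-D3(BJ)/def2-SVP. Also, by bond order is meant the Wiberg bond order in the IAO basis, by charge the IAO charge.

Walking the path from the reactant end, the place to stop is the top, with an eye on the two new contacts: 38% into the stretch of the path in which the bonds change, the electronic energy at B3LYP-D3(BJ)/def2-SVP in the gas phase stands at 14.7 kcal/mol above the complex of the two partners; C7-C8 is 2.13 Å long (bond order 0.37), O4-C1 is 2.22 Å long (0.23). That height is the path's own barrier, which the calculation gives as a barrier of 14.7 kcal/mol in electronic energy above the complex of the two partners at B3LYP-D3(BJ)/def2-SVP in the gas phase. The single-point refinement on the same geometry yields a barrier of 20.4 kcal/mol in electronic energy above the complex of the two partners at ωB97M-V/def2-TZVP//B3LYP-D3(BJ)/def2-SVP in the gas phase. On the height, the blind forecast of 18.0 kcal/mol for the barrier in electronic energy above the complex of the two partners at B3LYP-D3(BJ)/def2-SVP in the gas phase was 3.3 kcal/mol too high.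

Where on the path does the top lie? The blind forecast that the transition state would be central does not hold: judged by how far the bond changes have come, the transition state is early.

Past the top, look at the same two contacts again, and at the sign of the energy: 74% into the stretch of the path in which the bonds change, the electronic energy at B3LYP-D3(BJ)/def2-SVP in the gas phase stands at 8.9 kcal/mol below the complex of the two partners; C7-C8 is 1.66 Å long (bond order 0.90), O4-C1 is 1.88 Å long (0.67).

Does anything interrupt the descent? As for the shape of the path, the blind forecast that the path would run in one stage holds: the path has a single stage.

That leaves the sequence of the two new bonds. The forecast that C7-C8 would change before O4-C1 along the path has the numbers leaning its way: they put C7-C8 ahead, though not by enough on every measure for a firm call.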